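Groups at the reacting atoms, straight off the drawing of `C[C:3]1=[CH:5][CH2:9][CH:4]=[C:8](Oc2ccccc2)[CH2:6]1>>C[c:3]1[cH:5][cH:9][cH:4][c:8](Oc2ccccc2)[cH:6]1.[H][H]`: a methyl group on C3 and a phenoxy group on C8, with C6 between those two carbons. As drawn, from left to right, this step is a loss of dihydrogen from a cyclohexa-1,4-diene to an arene.

Note to self: walk the ring of the diene `C[C:3]1=[CH:5][CH2:9][CH:4]=[C:8](Oc2ccccc2)[CH2:6]1` in the order C3, C5, C9, C4, C8, C6. That is six carbons, with two double bonds, C5-C3 and C8-C4, and two methylene carbons, C9 and C6. C9 carries H9 and a second hydrogen; C6 carries H6 and a second hydrogen. The neighbours of the two methylene carbons are different as drawn. C9 stands between C5 and C4, and each of those bears one hydrogen. C6 stands between C3 and C8, the two carbons with the substituents. Going from C9 to C6 round the ring passes two carbons either way: C5 and C3 on one side, C4 and C8 on the other. The phenoxy oxygen links C8 to a phenyl ring with no labels on it, and neither that ring nor the methyl carbon appears among the bonds that change.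

Now the changes. Two bonds break, H9-C9 and C6-H6, taking one hydrogen from each methylene carbon. One bond forms, H9-H6, between those two hydrogens, and they leave as `[H][H]`. Four ring bonds gain double-bond character: C9-C5, C9-C4, C3-C6 and C6-C8. These are the four ring bonds at the methylene carbons. C5-C3 and C8-C4, the double bonds of the diene, give up double-bond character. New in `C[c:3]1[cH:5][cH:9][cH:4][c:8](Oc2ccccc2)[cH:6]1` is the benzene ring, in which C9 and C6 now bear one hydrogen each.

In this class one molecule passes through the saddle point; level, geometries and harmonic frequencies: B3LYP-D3(BJ)/def2-SVP, gas phase; both barriers count from the reactant at its lowest located minimum. Zero-point energy is what a molecule's vibrations keep at absolute zero; a barrier takes in its change from starting point to saddle point. This reaction's barrier: 48.3 kcal/mol in electronic energy, 43.7 kcal/mol with zero-point energy; the correction is -4.6 kcal/mol. Over 74 counted reactions of the class: a median of -4.6 kcal/mol, -5.0 kcal/mol to -4.4 kcal/mol for four in five. For a further reaction of the class: its electronic barrier less 4.6 kcal/mol, margin 0.4 kcal/mol: enough in at least four of five counted reactions. Here: 43.7 kcal/mol with the median correction, 43.7 kcal/mol by the calculation: 0.0 kcal/mol apart, inside the margin.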